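`C=[C:2](N)[N:3](N)/[C:4](O)=[C:6](\C)N`

The bonds of this step change in a ring of four reacting atoms at the saddle point, C2, N3, C4 and C6, and the reaction as drawn is `C=[C:2](N)[N:3](N)/[C:4](O)=[C:6](\C)N>>C=[C:2](N)[C@:6](C)(N)/[C:4](O)=[N:3]/N`. A carbon-carbon bond forms, a carbon-nitrogen bond breaks, a carbon-nitrogen single bond becomes a double bond and a carbon-carbon double bond becomes a single bond: this pattern the step shares with the other members of its class, steps that start from one molecule, all from two public data sets, all recomputed at one level. For the class it counts which bonds change and which of them share an atom, nothing else in the molecule; no member has more than 10 non-hydrogen atoms. The reactant is one open-chain molecule of ten non-hydrogen atoms. N3 is bonded to C2, to C4 and to an amino group. C2 bears a second amino group and a methylene group joined to it by a double bond. C4 bears a hydroxyl group and is doubly bonded to C6, which bears a methyl group and a third amino group. The four reacting atoms stand in the reactant as the chain C2, N3, C4, C6, so C2 and C6 are its two ends. The step joins these two ends: C2-C6 forms and N3-C2 breaks, and N3-C4 rises to a double bond and C4-C6 drops to a single bond. The product is also open-chain, and C6 is a stereocentre in it, bearing C2, C4, the methyl group and its amino group. N3 now bears its amino group and is doubly bonded to C4. C2 is now bonded to C6 in the position of N3. In this class one molecule passes through the saddle point; level, geometries and harmonic frequencies: B3LYP-D3(BJ)/def2-SVP, gas phase; both barriers count from the minimum at the reactant end of the path. A barrier with zero-point energy is the electronic barrier plus the change in the energy that vibrations retain at absolute zero. For this step the calculation gives 61.4 kcal/mol in electronic energy and 59.2 kcal/mol with zero-point energy: its correction is -2.2 kcal/mol. -2.3 kcal/mol is the median correction over 194 of the class's steps, and -3.1 kcal/mol to -1.6 kcal/mol holds four in five of them; the step told here lies inside that range. A margin of 0.8 kcal/mol around the electronic barrier less 2.3 kcal/mol took in at least four in five of these steps: keep it for a further step. For this step the median correction gives 59.1 kcal/mol, the computed barrier 59.2 kcal/mol: a gap of 0.1 kcal/mol, inside the margin.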